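`CC[C:1]#[N+:5][C-:6](C)[CH:8]=[C:2](C)[CH3:3]>>CC/[CH:1]=[N:5]/[C:6](C)=[CH:8]\[C:2](C)=[CH2:3]`

`CC(C)[C:1]#[N+:5][C-:6](C)[CH:8]=[C:2](C)[CH3:3]>>CC(C)/[CH:1]=[N:5]/[C:6](C)=[CH:8]\[C:2](C)=[CH2:3]`

The two reactions shown share their class: either one, taken from left to right as drawn, is a [1,6] shift of hydrogen from a methyl group, cis to the dipole on the far carbon of the vinyl group, to the nitrile carbon of a C-vinyl nitrile ylide, giving a 2-azatriene.

The ethyl member and the isopropyl member are built on the same chain of atoms, C1, N5, C6, C8, C2 and C3, with a methyl group on C6 and another on C2. The left-hand side of each is a nitrile ylide: C1 is triply bonded to N5, N5 carries a formal positive charge, C6 carries a formal negative charge, C8 is doubly bonded to C2, and C3 is a methyl carbon that holds H3. The right-hand side of each is an azatriene with no formal charges. It has the bond H3-C1, and H3-C3 is gone. C3-C2 and C8-C6 rise to double bonds, C2-C8 drops to a single bond, and the triple bond at C1 is drawn as a double bond to nitrogen. The one group that is changed sits on C1: the ethyl member has an ethyl group there, the isopropyl member an isopropyl group. On both sides this group is bonded directly to C1, an atom whose bonds change, and it stands at the opposite end of the chain from C3.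

Lower means more negative or less positive, and a lower member is named only where the two differ by more than 1.0 kcal/mol; one definition serves both members: right-hand side less left-hand side, taken between the reactant and the product, each at its lowest located minimum; only the medium changes; the reaction energies stay electronic and at B3LYP-D3(BJ)/def2-SVP; structures are not part of the comparison: reactants and products are the gas-phase ones in both media.

The reaction energies in the gas phase are -24.0 kcal/mol (the ethyl member) and -22.6 kcal/mol (the isopropyl member): the ethyl member is lower in reaction energy by 1.4 kcal/mol.

The ethyl member's reaction energy in a conductor-like polarizable continuum model of acetonitrile amounts to -23.4 kcal/mol, the isopropyl member's to -22.5 kcal/mol; neither is named as the lower, since 0.9 kcal/mol is too close to call.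

The difference, the isopropyl member's reaction energy less the ethyl member's, is itself a reaction energy: that of a formal exchange, the isopropyl member's reaction run forwards and the ethyl member's run backwards.

The step from the gas phase to the conductor-like model of acetonitrile changes the reaction energy of the ethyl member by +0.6 kcal/mol and that of the isopropyl member by +0.1 kcal/mol: the difference goes from +1.4 kcal/mol to +0.9 kcal/mol, a change of 0.5 kcal/mol.

From 113 reactions of this class 123 pairs were formed and counted: 0.3 kcal/mol is the median size of a difference's change, 0.3 kcal/mol that of a reaction energy's shift; in eight pairs out of ten the change is 0.7 kcal/mol or less; 88 pairs can be ranked in the gas phase, and in the conductor-like model of acetonitrile the ranking is unchanged in 78, reversed in none and lost, as too close, in 10; this pair is one of the pairs counted for the class.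

For one more pair from the class, take the difference as it stands in the gas phase and use that value in the conductor-like model of acetonitrile: eight pairs out of ten stay within 0.7 kcal/mol; the ranking is kept in 78 of 88 ranked pairs; in this class one reaction energy alone shifts no more than a difference changes: 0.3 kcal/mol against 0.3 kcal/mol in the median; the 0.7 kcal/mol reflects how the differences scatter, not how accurate the continuum model is.

Carried over unchanged, this pair's difference would be off by 0.5 kcal/mol, within the 0.7 kcal/mol allowed; the ranking that can be given in the gas phase, with the ethyl member lower, is too close to call in the conductor-like model of acetonitrile.

How often such an estimate holds was counted on some computed cases of the class; for further cases it may hold less often.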